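Student: What has to happen in `C[CH2:9][CH:3](N)[NH:6][C:7](=O)C#N>>[H]/[N:6]=[CH:3]\N.C[CH2:9][C:7](=O)C#N`, and what barrier does the calculation find for it?

Tutor: C9-C7 has to be made, C3-C9 and N6-C7 have to be broken, and C3-N6 rises to a double bond. The class of this step gathers steps that start from one molecule, drawn from two public data sets and recomputed alike, in each of which, as here, a carbon-carbon bond forms, a carbon-carbon bond breaks, a carbon-nitrogen bond breaks and a carbon-nitrogen single bond becomes a double bond. Of a structure only the changing bonds, and which of them have an atom in common, decide on membership; 10 non-hydrogen atoms is the largest member's size. The reactant is one open-chain molecule, an amide. C3 is a saturated carbon that bears one hydrogen, a primary amino group, N6 and C9. C9 is the methylene end of an ethyl group. N6 bears one hydrogen and stands between C3 and C7. C7 is the carbonyl carbon of the amide, and it bears the oxygen and a cyano group. The ethyl group passes from C3 to C7, the two neighbours of N6. At the saddle point C3, N6, C7 and C9 form a ring of four atoms. Two molecules come out of the one. One is formamidine, `[H]/[N:6]=[CH:3]\N`, with its new double bond between C3 and N6. The other is propanoyl cyanide, `C[CH2:9][C:7](=O)C#N`, where the new bond C9-C7 places the ethyl group on the carbonyl carbon. Geometries from B3LYP-D3(BJ)/def2-SVP; on them electronic energies in the gas phase, barriers from the minimum at the reactant end of the path. -2.0 kcal/mol: by so much this step's barrier moves from B3LYP/def2-SVP, 78.3 kcal/mol, to B3LYP-D3(BJ)/def2-SVP, 76.3 kcal/mol. In its class, 162 steps computed alike, the same change comes to -0.6 kcal/mol in the median and to between -1.7 kcal/mol and +0.2 kcal/mol in eight of ten: this step lies under the lower end of that span. A median move of -0.6 kcal/mol is less than the scatter around it: the allowance counts for more than the median; what carries over to a next step computed alike is the barrier at B3LYP/def2-SVP plus the class's median, with an allowance of 1.1 kcal/mol, as an estimate of the barrier at B3LYP-D3(BJ)/def2-SVP: eight of ten or more of the counted steps lay inside. Two distances for this step: 2.0 kcal/mol between its barriers at B3LYP/def2-SVP and at B3LYP-D3(BJ)/def2-SVP as they stand, 1.4 kcal/mol once the median is added (77.7 kcal/mol): the latter is outside the allowance. This step belongs to the 162 steps counted.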